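I read the drawing before anything else: `CC[CH:6]=[C:3]=O.BrC=[C:4]=[O:2]>>CC[C@@H:6]1[C:3](=O)[O:2]/[C:4]1=C\Br`. An ethyl group sits on C6. A bromine sits on the carbon next to C4. C6 is double-bonded to C3, and C3 carries a terminal oxygen. C4 is double-bonded to O2, and on its other side C4 is double-bonded to the carbon with the bromine. So each partner is a cumulated chain of three heavy atoms.

Now the right side. The ethyl group still sits on C6, and C6 is now a ring atom. The ring of the drawn product has four atoms. Its members are C6, C3, O2 and C4. C3 keeps its carbonyl oxygen. C4 keeps its double bond to the carbon with the bromine, and that double bond now stands outside the ring. The ethyl group and the bromine stay where they are.

I commit to the bond list. Two bonds form: C6-C4 and C3-O2. C6-C3 drops to a single bond. C4-O2 drops to a single bond.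

The step drawn here, read from left to right, is a [2+2] cycloaddition of two ketenes to a 4-alkylidene beta-lactone (the diketene type).

What would one expect from these structures alone? The forecaster reasoned that the ethyl group would make C6 electron rich and nucleophilic. It reasoned that the bromine would make C4 the most electrophilic site of the system. It thought that O2 would be the best donor. The forecaster expected C6 to reach toward C4 first. O2 was expected to swing in later and close on C3. The forecaster argued that the two ketenes would meet roughly perpendicular, and it inferred that one bond could run ahead. A path in two stages through one barrier was the expected shape, with the second bond closing behind the saddle. The forecaster judged that the transition state would be central, with one bond substantially formed and the other still open. The forecaster reasoned that partners of complementary polarity would meet at a barrier that should stay moderate.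

I turn to the path now, and I fix my terms. The level is B3LYP-D3(BJ)/def2-SVP in the gas phase and the energies are given in electronic energy, unless something else is named; a barrier is counted from the complex of the two partners. The charges are IAO charges and the bond orders are of Wiberg's kind, in the IAO basis.

I want two distances along the way, C6-C4 and C3-O2, each with its bond order. 24% into the stretch of the path in which the bonds change, the electronic energy at B3LYP-D3(BJ)/def2-SVP in the gas phase stands at 10.9 kcal/mol above the complex of the two partners; C6-C4 is 2.09 Å long (bond order 0.27), C3-O2 is 2.75 Å long (0.04).

Next I locate the top of the path. Where does it lie? The transition state comes at 48% of the stretch of the path in which the bonds change. The blind forecast that the transition state would be central holds: judged by how far the bond changes have come, the transition state is central.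

What stands at that saddle? I set the two forming bonds side by side. At the transition state, C3-O2 is less advanced than C6-C4.

Now the sequence. I take one bond at a time. C6-C4 reaches half of its change at 37% of the stretch of the path in which the bonds change. C3-O2 reaches half of its change at 73% of that stretch. The blind forecast that C6-C4 would change before C3-O2 along the path holds: along the path C6-C4 changes before C3-O2.

And the shape of the path? The forecast that the path would run in two stages does not hold: along the path the bonds change in one stage.

I take the height next. That is the number I care about. The saddle point costs a barrier of 15.5 kcal/mol in electronic energy above the complex of the two partners at B3LYP-D3(BJ)/def2-SVP in the gas phase. Beside it stands a barrier of 14.8 kcal/mol in electronic energy above the complex of the two partners at ωB97M-V/def2-TZVP//B3LYP-D3(BJ)/def2-SVP in the gas phase. As for the height, the blind forecast of 20.0 kcal/mol for the barrier in electronic energy above the complex of the two partners at B3LYP-D3(BJ)/def2-SVP in the gas phase lies 4.5 kcal/mol over the calculated value.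

I stop at one more place on the stretch. The same two bonds again, with their lengths and bond orders. 98% into the stretch of the path in which the bonds change, the electronic energy at B3LYP-D3(BJ)/def2-SVP in the gas phase stands at 14.3 kcal/mol below the complex of the two partners; C6-C4 is 1.51 Å long (bond order 0.96), C3-O2 is 1.46 Å long (0.89). One caution: the point at 98% of that stretch is not the path's end: its energy stands 16.1 kcal/mol above the minimum at the product end of the path. The calculation gives a -30.4 kcal/mol reaction energy in electronic energy between the minima at the two ends of the path at B3LYP-D3(BJ)/def2-SVP in the gas phase.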